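The forecaster could see the structures, the bonds that change, the level and the medium, and it could see no number of the calculation. The step as drawn is `C[N+:6](=[CH2:5])[N-:2]C(=O)C(F)(F)F.FC(F)C[C:7]#[CH:4]>>C[N:6]1[CH2:5][C:7](CC(F)F)=[CH:4][N:2]1C(=O)C(F)(F)F`. As drawn, from left to right, this step is a 1,3-dipolar cycloaddition of an azomethine imine to an alkyne. Partner A is `[CH2:5]=[N+:6](C)[N-:2]C(=O)C(F)(F)F`, which bears N2, C5 and N6, and partner B is `[CH:4]#[C:7]CC(F)F`, which bears C4 and C7.

In partner A, N6 bears a methyl group and a formal positive charge, and it is doubly bonded to the methylene end C5. Its neighbour N2 bears a formal negative charge and the trifluoroacetyl group. In partner B, C4 is the terminal carbon of the triple bond, and C7 is the internal carbon that bears the difluoroethyl group. Two bonds form, C5-C7 and N2-C4. C5-N6 drops to a single bond, and C7-C4 drops to a double bond. The product as drawn holds a five-membered ring.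

From these structures the forecaster reasoned that the trifluoroacetyl group would spread the negative charge of N2 onto its carbonyl oxygen. That delocalisation should lower the highest occupied orbital of the dipole and should make N2 a reluctant nucleophile. The main push was expected to come from the methylene end C5 toward the internal carbon C7. The forecaster thought that C7 would support partial negative character better, and that the terminal carbon C4 would be the accessible site for the nitrogen end. The difluoroethyl group should pull the levels of the alkyne down slightly, and the forecaster judged that effect weak. The forecaster concluded that C5-C7 would be the shorter forming bond at the transition state, and that N2-C4 would be the longer one. It reasoned that the acyl group would raise the barrier somewhat compared with a bare dipole. The forecaster argued that the energy released in forming two new bonds would keep the transition state early. It pictured long forming bonds at that point.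

Now to the calculation, beginning with the shape of the reaction path. The path has a single stage. For the new carbon-carbon bond, the optimised structures give C5-C7 at 1.51 Å at the product end of the path and C5-C7 at 2.20 Å at the transition state. The forecast of 2.20 Å for C5-C7 came out exactly right, which counts as a hit. The nitrogen-carbon bond that closes the ring has N2-C4 at 1.41 Å at the product end of the path and N2-C4 at 2.28 Å at the transition state. On this second distance, the forecast of 2.38 Å for N2-C4 came out 0.10 Å too long, which counts as a hit.

Distances alone leave open how much bonding exists at the saddle point, and a convention is needed to express it: the charges are IAO charges and the bond orders are of Wiberg's kind, in the IAO basis, at B3LYP-D3(BJ)/def2-SVP. The saddle point carries C5-C7 with a bond order of 0.32 at the transition state and N2-C4 with a bond order of 0.26. C5-C7 has covered 31% of the way to its product bond order, and N2-C4 has covered 23% of the way to its product bond order. On average the two forming bonds stand at 27% of their change in bond order, with a synchronicity of 0.85 at the transition state. As to where the saddle point lies along the path, the blind forecast that the transition state would be early holds: the saddle point is early.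

The electron distribution comes next. The computed structure has a net charge of 0.01 e on partner A at the transition state and a net charge of -0.01 e on partner B at the transition state. Among the frontier orbitals, the calculation places the HOMO of partner A at -6.8 eV at B3LYP-D3(BJ)/def2-SVP and the LUMO of partner A at -2.4 eV at B3LYP-D3(BJ)/def2-SVP. For the alkyne it places the HOMO of partner B at -7.8 eV at B3LYP-D3(BJ)/def2-SVP and the LUMO of partner B at 0.7 eV at B3LYP-D3(BJ)/def2-SVP. The gap from the HOMO of partner B to the LUMO of partner A at B3LYP-D3(BJ)/def2-SVP, 5.4 eV, is smaller than the gap from the HOMO of partner A to the LUMO of partner B at B3LYP-D3(BJ)/def2-SVP, 7.4 eV.

The energies of the step remain. For these, unless something else is named, barriers are counted from the separated molecules and given in electronic energy, in the gas phase, at ωB97M-V/def2-TZVP//B3LYP-D3(BJ)/def2-SVP. Between the two sides of the reaction stands a -58.9 kcal/mol reaction energy in electronic energy between the separate, relaxed molecules of the two sides at ωB97M-V/def2-TZVP//B3LYP-D3(BJ)/def2-SVP in the gas phase. Reaching the saddle point carries a price in the shapes of both partners. The electronic distortion energy of partner A at B3LYP-D3(BJ)/def2-SVP in the gas phase, 14.0 kcal/mol, is larger than that of partner B, 9.7 kcal/mol. Against this price stands an electronic interaction energy of -18.4 kcal/mol between the two distorted partners at the transition state at B3LYP-D3(BJ)/def2-SVP in the gas phase. The 14.0 kcal/mol of electronic energy to distort partner A, the 9.7 kcal/mol of electronic energy to distort partner B and the electronic interaction energy of -18.4 kcal/mol between them add up to the barrier of 5.3 kcal/mol in electronic energy above the separated molecules at B3LYP-D3(BJ)/def2-SVP in the gas phase. A surrounding continuum enters the account as well. The barrier, counted from the separated molecules, rises by 2.1 kcal/mol on the way from the gas phase into the SMD (solvation model based on density) continuum model of toluene, at B3LYP-D3(BJ)/def2-SVP, in electronic energy. Likewise, the barrier, counted from the separated molecules, rises by 4.4 kcal/mol on the way from the gas phase into the SMD (solvation model based on density) continuum model of acetonitrile, at B3LYP-D3(BJ)/def2-SVP, in electronic energy. The height of the gas-phase barrier depends on the method: one set of structures, the saddle point and the minima on both sides as optimised at B3LYP-D3(BJ)/def2-SVP, gives a barrier in electronic energy above the separated molecules in the gas phase of 5.3 kcal/mol at B3LYP-D3(BJ)/def2-SVP, 4.6 kcal/mol at B3LYP-D3(BJ)/6-31G(d), 13.0 kcal/mol at M06-2X/def2-TZVP, 8.7 kcal/mol at ωB97X-D/def2-SVP and 12.2 kcal/mol at ωB97M-V/def2-TZVP. The blind forecast of 17.0 kcal/mol for the barrier in electronic energy above the separated molecules at ωB97M-V/def2-TZVP//B3LYP-D3(BJ)/def2-SVP in the gas phase came out 4.8 kcal/mol too high.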